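`CC[C:5](C)=[C:2]=O.COC(=O)OC[CH:4]=[O:8]`

The bonds C5-C4 and C2-O8 form in this reaction, and C5-C2 and C4-O8 each drop to a single bond. The atoms C5 and C2 come from the ketene `CC[C:5](C)=[C:2]=O`. In this molecule C2 is the central carbon of the cumulated chain, doubly bonded to C5 on one side and to its own oxygen on the other. C5 is the end carbon of that chain and carries two groups, a methyl and an ethyl, and no hydrogen. The atoms C4 and O8 come from the aldehyde `COC(=O)OC[CH:4]=[O:8]`, where they make up the carbonyl group. C4 carries one hydrogen and a methylene group. That methylene links C4 to an oxygen of a methyl carbonate, which ends in a methoxy group.

The product `CC[C@:5]1(C)[C:2](=O)[O:8][C@@H:4]1COC(=O)OC` is a cyclic ester with a four-membered ring. Every atom of both reactants ends up in this molecule. Its ring runs through C5, C2, O8 and C4 in that order. C2 is now the carbonyl carbon of the ester and keeps the oxygen it had in the ketene, outside the ring, while O8 is the ring oxygen. C5 keeps its methyl and ethyl groups and is now a quaternary ring carbon, bonded to four carbons. C4 keeps its hydrogen and its methylene group, and the methyl carbonate remains intact as a side chain on the ring. Both C5 and C4 are stereocentres in the product as drawn.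

For this reaction's class there is a card, counted over 43 reactions that we computed ourselves; as drawn, each is a [2+2] cycloaddition of a ketene with a carbonyl compound to a beta-lactone, and each has a path that joins its two ends; all of them pair dichloroketene, or a ketene with a methyl group and a further group on its end carbon, with an aliphatic aldehyde; the same holds of this reaction, which is not one of them. At ωB97M-V/def2-TZVP//B3LYP-D3(BJ)/def2-SVP in the gas phase, all energies are electronic; a barrier counts from the separated molecules. The card's barriers have a median of 20.5 kcal/mol, which is the card's estimate for this reaction; eight of ten lie between 14.8 kcal/mol and 26.1 kcal/mol. With each member left out in turn, the median of the others misses its barrier by 3.4 kcal/mol on the mean and comes within two kcal/mol for 37% of them. Computed for this reaction itself, the barrier is 23.3 kcal/mol. That lies inside the span of the card's middle eight tenths. The estimate missed by 2.8 kcal/mol, too low; that is smaller than the card's mean error of 3.4 kcal/mol. At the saddle point, for C5-C4 the card's middle eight tenths run from 2.11 Å to 2.60 Å; the median of all, 2.39 Å, is the estimate; the calculated length, 2.17 Å, lies 0.22 Å from it; for C2-O8 the card's middle eight tenths run from 1.58 Å to 2.08 Å; the median of all, 1.86 Å, is the estimate; the calculated length, 1.99 Å, lies 0.13 Å from it. C5-C4 is the longer of the two forming bonds in the card's estimate and in the calculation alike. By how far its bonds have changed, this is an early transition state.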